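The forecaster saw the two drawn molecules, the bonds that change, the level and the medium; it saw no computed energy, length or bond order. What stands on the page is this reaction: `[H]/N=[CH:4]/[O:7]CC#N.O=[CH:9]O>>N#CC[OH:7].[H]/N=[CH:4]/[C:9](=O)O`. As for the names, partner A is `O=[CH:9]O`, which bears H9 and C9, and partner B is `[H]/N=[CH:4]/[O:7]CC#N`, which bears C4 and O7. In partner A the carbon C9 carries the hydrogen H9, a carbonyl oxygen and a hydroxyl group. In partner B the carbon C4 carries an imino nitrogen, a hydrogen and the oxygen O7, and O7 is joined on its other side to a methylene group that bears a cyano group. Four bonds change in the step. C9-C4 forms and O7-H9 forms, while H9-C9 breaks and O7-C4 breaks. The products are `N#CC[OH:7]`, which keeps O7 and takes up H9, and `[H]/N=[CH:4]/[C:9](=O)O`, in which C4 is joined to C9. The reacting atoms C9, H9, O7 and C4 close a ring of four atoms at the transition state.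

From these structures the forecaster reasoned that the hydrogen would have to pass between two heavy atoms in a tight ring with poor orbital overlap. It reasoned that the imino nitrogen could not relay the proton to O7, so that no wider loop should open an easier route. The substituents were expected to help only slightly. The forecaster thought that the imino group could take up some electron density as C9 approaches. The cyanomethyl group was expected to make O7 a somewhat better leaving group, and the hydroxyl group on C9 was expected to weaken the bond to H9 and to steady the developing carbon centre. The forecaster concluded that the barrier should lie in the range it judged typical of four-centre exchanges between neutral closed-shell molecules. For the geometry, the forecaster argued that carbon-carbon bond formation lags in such exchanges, so that C9-C4 should still be long at the saddle point. The bond from O7 to C4 was expected to be stretched clearly beyond its normal length. The forecaster judged that making and breaking would each be about midway, so that the transition state would be central.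

The geometry comes before the energies. In the optimised saddle point the new carbon-carbon contact appears as C9-C4 at 2.10 Å at the transition state, on its way to C9-C4 at 1.50 Å at the product end of the path. The blind forecast of 2.10 Å for C9-C4 at the transition state was exactly right, which counts as a hit. The carbon-oxygen bond of partner B starts as O7-C4 at 1.32 Å at the reactant end of the path and is found as O7-C4 at 1.67 Å at the transition state. On this second length, the forecast of 1.85 Å for O7-C4 was 0.18 Å too long. The hydrogen is located by H9-C9 at 1.66 Å and O7-H9 at 1.07 Å. The saddle point has a single imaginary frequency of 1010i cm-1, and of the stretching of the four forming and breaking bonds in the imaginary mode, H9-C9 makes up 69%.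

How far each bond has come is read from bond orders; bond orders are Wiberg bond orders in the IAO basis and charges are IAO charges, at B3LYP-D3(BJ)/def2-SVP. On the side of partner A, H9-C9 has made 76% of its change in bond order at the transition state, and for the bond that receives the hydrogen, O7-H9 has made 66% of its change in bond order. For the two bonds at C4, O7-C4 has made 49% of its change in bond order and C9-C4 has made 35% of its change in bond order. Over the whole ring, the four forming and breaking bonds have made 56% of their change in bond order on average. Regarding the place of the saddle point on the path, the blind forecast that the transition state would be central holds: the transition state is central.

The energies need a convention: barriers are counted from the complex of the two partners; unless something else is named they are given in electronic energy, in the gas phase, at M06-2X/def2-TZVP//B3LYP-D3(BJ)/def2-SVP. The cost of reaching the ring can be divided between the two molecules: the 50.4 kcal/mol of electronic energy to distort partner A, the 33.8 kcal/mol of electronic energy to distort partner B and the electronic interaction energy of -5.1 kcal/mol between them add up to the barrier of 79.1 kcal/mol in electronic energy above the separated molecules at B3LYP-D3(BJ)/def2-SVP in the gas phase. Between the two shares, the electronic distortion energy of partner A at B3LYP-D3(BJ)/def2-SVP in the gas phase, 50.4 kcal/mol, is larger than that of partner B, 33.8 kcal/mol. The step as a whole has an 11.3 kcal/mol reaction energy in electronic energy between the minima at the two ends of the path at M06-2X/def2-TZVP//B3LYP-D3(BJ)/def2-SVP in the gas phase. For the height of the saddle point the calculation finds a barrier of 95.5 kcal/mol in electronic energy above the complex of the two partners at M06-2X/def2-TZVP//B3LYP-D3(BJ)/def2-SVP in the gas phase. The blind forecast of 52.0 kcal/mol for the barrier in electronic energy above the complex of the two partners at M06-2X/def2-TZVP//B3LYP-D3(BJ)/def2-SVP in the gas phase was 43.5 kcal/mol too low.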